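The bonds to make and break stand in the labels of `[BH3-:8][NH3+:7].C[C@H](c1c(F)c(F)c(F)c(F)c1F)[CH:1]=[O:3]>>[BH2:8][NH2:7].C[C@H](c1c(F)c(F)c(F)c(F)c1F)[CH2:1][OH:3]`: H7-O3 and H8-C1 form, H7-N7 and B8-H8 break. Both hydrogens come from one molecule, ammonia borane, which as drawn has a plus charge on N7, a minus charge on B8, three hydrogens on each of these atoms and a direct link between them. H7 is one of the three on nitrogen, and H8 is one of the three on boron. Both go to the carbonyl group of the aldehyde, H7 to the oxygen O3 and H8 to the carbon C1, and C1-O3 drops to a single bond. Read plainly, this is the reduction of an aldehyde to a primary alcohol, with one hydrogen delivered to each end of the carbonyl group in the same step.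

On the product side, C1 carries two hydrogens, its own and the former H8, and O3 carries the former H7. What remains of the ammonia borane has two hydrogens on N7 and two on B8, the two atoms stay joined, and neither bears a formal charge as drawn. The rest of the aldehyde is a spectator in the drawing. The carbon attached to C1 is a stereocentre carrying a methyl group, a hydrogen and a benzene ring with five fluorines, and it has the same configuration on both sides of the arrow. How high is the barrier for handing over these two hydrogens?

Each number in a solvent rests on single points at the gas-phase geometries, in electronic energy at B3LYP-D3(BJ)/def2-SVP, and is set against the gas phase; the barrier is counted from the complex of the two partners; up to 0.5 kcal/mol counts as about the same. The calculation finds a barrier of 9.7 kcal/mol in the gas phase for this handover of H7 and H8. In the conductor-like model acetonitrile raises the barrier by 3.5 kcal/mol and toluene raises it by 1.9 kcal/mol. In SMD acetonitrile raises the barrier by 4.9 kcal/mol and toluene raises it by 2.2 kcal/mol. The two continuum models part most for acetonitrile: SMD gives a barrier 1.4 kcal/mol higher than the conductor-like model. N7 and B8 are the atoms that give up H7 and H8. The charges are IAO charges. The named atoms are C1 and O3 of the aldehyde, N7 and B8 of the ammonia borane, and the two hydrogens H7 and H8 that pass between the molecules: H7-N7 and B8-H8 break, H7-O3 and H8-C1 form, and C1-O3 drops to a single bond. Signs aside, the named atoms bear 0.13 e less charge at the transition state than at the reactant end of the path. In every 100 steps computed alike whose named atoms bear over 0.10 e less charge, signs aside, at the transition state, acetonitrile in the conductor-like model lowers the barrier in 31, raises it in 34 and leaves it about the same in 35: this step belongs to the 34 with the higher barrier; in SMD acetonitrile raises this step's barrier.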